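Question: for the addition of `C[Si](C)(C)C=[N+]=[N-]` to `C1=CC1`, how does the computed barrier differ from one level of theory to another?

Start with the structures as drawn. In `C[Si](C)(C)[CH:5]=[N+:6]=[N-:4]` the carbon C5 carries a trimethylsilyl group and one hydrogen, and it is doubly bonded to the central nitrogen N6, which bears a formal positive charge. The terminal nitrogen N4 bears the formal negative charge. In `C1[CH:7]=[CH:9]1` the two alkene carbons C7 and C9 each carry one hydrogen and are both joined to the same methylene carbon, so the double bond lies inside a three-membered ring. The product `C[Si](C)(C)[C@@H:5]1[N:6]=[N:4][C@H:9]2C[C@@H:7]12` tells which bonds must change. C5-C7 forms and N4-C9 forms. C5-N6 drops to a single bond, and C7-C9 drops to a single bond. In the product the formal charges are gone, the silyl group still stands on C5, and the three-membered ring survives, now sharing its C7-C9 edge with a new five-membered ring.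

At the saddle point the reacting atoms C5, N6, N4, C9 and C7 form a ring of five atoms. The saddle point and the minima on both sides were optimised at B3LYP-D3(BJ)/def2-SVP in the gas phase; every other level named below is a single point on those geometries.

What remains open is a matter of energy. How high is the barrier, and what does a change of basis set, or a change of functional, do to it? As a convention, energies are given in electronic energy at B3LYP-D3(BJ)/def2-SVP in the gas phase, unless something else is named, and a barrier is counted from the separated molecules.

The shifts come first, beginning with the other basis set. In the calculation, going from B3LYP-D3(BJ)/def2-SVP to B3LYP-D3(BJ)/def2-TZVP//B3LYP-D3(BJ)/def2-SVP, in electronic energy in the gas phase, raises the barrier, counted from the separated molecules, by 2.4 kcal/mol. Next, with the basis set of the geometry kept, come the two other functionals. For the one, going from B3LYP-D3(BJ)/def2-SVP to PBE0-D3(BJ)/def2-SVP//B3LYP-D3(BJ)/def2-SVP, in electronic energy in the gas phase, moves the barrier, counted from the separated molecules, by 0.7 kcal/mol, which counts as about the same. For the other, going from B3LYP-D3(BJ)/def2-SVP to ωB97X-D/def2-SVP//B3LYP-D3(BJ)/def2-SVP, in electronic energy in the gas phase, raises the barrier, counted from the separated molecules, by 3.1 kcal/mol.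

Now the barriers themselves, in the same order of levels: on the geometries optimised at B3LYP-D3(BJ)/def2-SVP, the saddle point's and those of the minima on both sides, the barrier in electronic energy above the separated molecules in the gas phase comes to 7.0 kcal/mol at B3LYP-D3(BJ)/def2-SVP, 9.4 kcal/mol at B3LYP-D3(BJ)/def2-TZVP, 6.3 kcal/mol at PBE0-D3(BJ)/def2-SVP and 10.1 kcal/mol at ωB97X-D/def2-SVP.

Where does the product lie at each of these levels? The geometry's own level yields a -54.2 kcal/mol reaction energy in electronic energy between the separate, relaxed molecules of the two sides at B3LYP-D3(BJ)/def2-SVP in the gas phase. The single point with the other basis set has a -49.6 kcal/mol reaction energy in electronic energy between the separate, relaxed molecules of the two sides at B3LYP-D3(BJ)/def2-TZVP//B3LYP-D3(BJ)/def2-SVP in the gas phase. Then comes a -62.8 kcal/mol reaction energy in electronic energy between the separate, relaxed molecules of the two sides at PBE0-D3(BJ)/def2-SVP//B3LYP-D3(BJ)/def2-SVP in the gas phase. The remaining level returns a -61.2 kcal/mol reaction energy in electronic energy between the separate, relaxed molecules of the two sides at ωB97X-D/def2-SVP//B3LYP-D3(BJ)/def2-SVP in the gas phase. Outside that comparison, ωB97M-V/def2-TZVP, which benchmarks usually find more accurate, gives this step a barrier of 10.9 kcal/mol and a reaction energy of -58.6 kcal/mol on the same geometries.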